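`[CH:4]#[N+:9][S-:2].CCO[CH:5]=[C:1](C)C>>CCO[C@H:5]1[CH:4]=[N:9][S:2][C:1]1(C)C`

`FC(F)[C:4]#[N+:9][S-:2].CCO[CH:5]=[C:1](C)C>>CCO[C@@H:5]1[C:4](C(F)F)=[N:9][S:2][C:1]1(C)C`

As drawn, from left to right, either reaction is a 1,3-dipolar cycloaddition of a nitrile sulfide to an alkene.

Both members share the same alkene: C5 carries an ethoxy group and one hydrogen, C1 carries two methyl groups, and a double bond joins C5 and C1. They also share the reacting chain of the nitrile sulfide, in which C4 is triply bonded to N9 and N9 is bonded to S2, with a formal positive charge on N9 and a formal negative charge on S2. In each reaction two bonds form, C4-C5 and S2-C1, and no bond breaks as drawn. C5-C1 drops to a single bond, and C4-N9 is drawn as a double bond in the product. The one group that is changed sits on C4: the hydrogen member has a hydrogen atom there, the difluoromethyl member a difluoromethyl group. C4 is itself a reacting atom, the carbon that gains the new bond to C5. Each product is a neutral five-membered ring made up of C5, C4, N9, S2 and C1. The ring retains the nitrogen-sulfur bond of the nitrile sulfide, the ethoxy group on C5, the two methyl groups on C1 and the changed group on C4.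

At 1.0 kcal/mol or less a gap counts as too close to call; both members' barriers are counted from the separated molecules; electronic energy and the level B3LYP-D3(BJ)/def2-SVP apply to every barrier here; the energies in both media rest on the geometries optimised in the gas phase.

In the gas phase, the hydrogen member has a barrier of 9.9 kcal/mol and the difluoromethyl member one of 2.9 kcal/mol; the gap is 7.0 kcal/mol, and the lower barrier is the difluoromethyl member's.

For the hydrogen member the barrier in a conductor-like polarizable continuum model of toluene is 10.8 kcal/mol, for the difluoromethyl member it is 3.8 kcal/mol; between the two lies a gap of 7.0 kcal/mol, the difluoromethyl member being the lower.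

From the gas phase to the conductor-like model of toluene the hydrogen member's barrier moves by +0.9 kcal/mol and the difluoromethyl member's by +0.9 kcal/mol: taken as the difluoromethyl member's barrier less the hydrogen member's, the gap is -7.0 kcal/mol before the change and after, the same to the tenth.

Taking the counted pairs of the class together, 522 pairs of 364 reactions, by size, the median move is 1.5 kcal/mol for a barrier and 0.3 kcal/mol for a gap, and eight gaps of ten move by 0.6 kcal/mol or less; counted over the 284 pairs whose gap is called in the gas phase: the same order in the conductor-like model of toluene in 258, the other order in none, too close to call in 26; this pair is among those counted.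

Where a further pair of the class comes in, carry the gap over from the gas phase to the conductor-like model of toluene unchanged and allow 0.6 kcal/mol, which covers eight cases of ten; against a gap's 0.3 kcal/mol, a barrier's own median move is 1.5 kcal/mol: twice as much or more; these numbers leave aside how near the continuum model comes to the truth.

For this pair the gap's move is 0.0 kcal/mol: within the 0.6 kcal/mol that covers eight cases of ten; the order of the two holds, with the difluoromethyl member the lower in the gas phase as in the conductor-like model of toluene.

How often such an estimate holds was counted on some computed cases of the class; for further cases it may hold less often.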